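`c1coc([S@@:7]([S:1][CH3:5])=[O:2])c1>>[CH2:5]=[S:1].c1coc([S:7][OH:2])c1`

`N#CC[S@:7]([S:1][CH3:5])=[O:2]>>[CH2:5]=[S:1].N#CC[S:7][OH:2]`

The two reactions shown share their class: either one, taken from left to right as drawn, is a syn elimination of a thiosulfinate over five centres, giving a thiocarbonyl compound and a sulfenic acid.

The left-hand side of both reactions is one molecule, a thiosulfinate in which S7 carries O2 and is joined to S1, while S1 carries the methyl carbon C5 with its hydrogen H5. The right-hand side of both is two molecules: the thiocarbonyl compound of C5 and S1, identical in the two reactions, and a sulfenic acid in which S7 is bonded to O2 and O2 to the former H5. H5-O2 is the new bond. S1-S7 and H5-C5 break. C5-S1 rises to a double bond, and S7-O2 drops to a single bond. The one group that is changed is the group on S7: in the 2-furyl member a furan ring, attached through the carbon next to its ring oxygen, and in the cyanomethyl member a methylene carbon bearing the cyano group. On the left-hand side and on the right-hand side alike, this group sits directly on S7, an atom whose bonds change.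

Either member's reaction energy is a difference between the separate, relaxed molecules of the two sides: right-hand side less left-hand side; the level B3LYP-D3(BJ)/def2-SVP and the gas phase are common to the four reaction energies; lower means more negative or less positive, and a lower member is named only where the two differ by more than 1.0 kcal/mol; the structures of reactants and products were optimised once, at B3LYP-D3(BJ)/def2-SVP, and their harmonic frequencies come from that level too; the conditions behind a free energy are an ideal gas at 1 atm for each molecule, and 298.15 K; two product molecules have more free motion than the one reactant had, and only the free energy counts that gain of entropy.

For the reaction energy in electronic energy the calculation returns 16.2 kcal/mol for the 2-furyl member and 19.6 kcal/mol for the cyanomethyl member; the 2-furyl member's reaction energy is the lower of the two, by 3.4 kcal/mol.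

In free energy the 2-furyl member shows a reaction energy of 2.7 kcal/mol, the cyanomethyl member one of 5.8 kcal/mol, so that the 2-furyl member lies 3.1 kcal/mol lower.

The difference, the cyanomethyl member's reaction energy less the 2-furyl member's, is what a formal exchange would cost or give: the cyanomethyl member's reaction forwards together with the 2-furyl member's backwards.

On going from electronic energy to free energy the reaction energy of the 2-furyl member shifts by -13.5 kcal/mol, the one of the cyanomethyl member by -13.8 kcal/mol; the difference was +3.4 kcal/mol and becomes +3.1 kcal/mol: a change of 0.3 kcal/mol.

In this class, where 82 pairs of 64 reactions are counted, one reaction energy shifts by 13.8 kcal/mol and a pair's difference by 0.3 kcal/mol (median sizes); in eight pairs out of ten the difference changes by 0.7 kcal/mol at most; for the 65 pairs that can be ranked in electronic energy, the ranking in free energy is the same in 63, reversed in none and too close to call in 2; this pair was itself counted for the class.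

For a pair of the class that was not counted, the difference in electronic energy serves as the estimate in free energy, to within 0.7 kcal/mol eight times out of ten; in 63 of the 65 ranked pairs the lower member stays the same; one reaction energy alone shifts by 13.8 kcal/mol in the median, at least double the 0.3 kcal/mol of a difference; the accuracy of the harmonic treatment is not what these counts test.

This pair: a change of 0.3 kcal/mol in the difference, within the 0.7 kcal/mol that covers eight pairs in ten; the ranking is the same both times: the 2-furyl member lies lower in electronic energy and in free energy.

How often such an estimate holds was counted on some computed cases of the class; for further cases it may hold less often.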